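`CC[C:6](C)=[N+:8]=[N-:4].c1coc(C[C:2]#[CH:5])n1`

Keep this ring in view at the saddle point: C6, N8, N4, C2 and C5, the five reacting atoms. The step as drawn is `CC[C:6](C)=[N+:8]=[N-:4].c1coc(C[C:2]#[CH:5])n1>>CC[C@:6]1(C)[N:8]=[N:4][C:2](Cc2ncco2)=[CH:5]1`.

As drawn, from left to right, this step is a 1,3-dipolar cycloaddition of a diazo compound to an alkyne.

Reading the left side, piece by piece. The diazo compound is `CC[C:6](C)=[N+:8]=[N-:4]`. C6 carries a methyl and an ethyl group and is double-bonded to N8, which is double-bonded in turn to the end atom N4. The formal plus charge is on N8 and the formal minus charge on N4. Its partner is the alkyne `[CH:5]#[C:2]Cc1ncco1`. C5 is the end of the triple bond and carries the hydrogen. C2 carries a methylene group, and that group leads to the oxazole ring.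

Now the right side, `CC[C@@:6]1(C)[CH:5]=[C:2](Cc2ncco2)[N:4]=[N:8]1`. Two bonds form: C6-C5 and N4-C2. C6-N8 drops to a single bond. C5-C2 is triple on the left and drawn double on the right. C6 ends up with four single bonds, to the methyl group, the ethyl group, N8 and C5. Note the orientation as drawn: the methylene group sits on C2, next to N4, and the hydrogen sits on C5, next to C6.

Where the numbers come from: the saddle point and the minima on both sides were optimised at B3LYP-D3(BJ)/def2-SVP, and every other level in these notes is a single point on those geometries. So, questions for later me. How high is the saddle point above the two separated molecules at the level of the optimisation? What does each of the other levels give for it? What is the reaction energy at each?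

The setting, unless another is named: electronic energy, B3LYP-D3(BJ)/def2-SVP, the gas phase, with a barrier measured from the separated molecules.

The saddle point stands at a barrier that comes to 8.2 kcal/mol above the separated molecules, in electronic energy at B3LYP-D3(BJ)/def2-SVP in the gas phase. Same structures, next entry: the calculation finds a barrier that comes to 14.7 kcal/mol above the separated molecules, in electronic energy at B3LYP/def2-SVP//B3LYP-D3(BJ)/def2-SVP in the gas phase. The third entry in my notes is a barrier that comes to 7.7 kcal/mol above the separated molecules, in electronic energy at PBE0-D3(BJ)/def2-SVP//B3LYP-D3(BJ)/def2-SVP in the gas phase. The fourth entry is a barrier that comes to 11.1 kcal/mol above the separated molecules, in electronic energy at ωB97X-D/def2-SVP//B3LYP-D3(BJ)/def2-SVP in the gas phase.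

Now the two ends of the step, in the same order of levels. The step starts this list with a reaction energy of -59.2 kcal/mol between the separate, relaxed molecules of the two sides, in electronic energy at B3LYP-D3(BJ)/def2-SVP in the gas phase. Next comes a reaction energy of -50.9 kcal/mol between the separate, relaxed molecules of the two sides, in electronic energy at B3LYP/def2-SVP//B3LYP-D3(BJ)/def2-SVP in the gas phase. The third entry is a reaction energy of -67.6 kcal/mol between the separate, relaxed molecules of the two sides, in electronic energy at PBE0-D3(BJ)/def2-SVP//B3LYP-D3(BJ)/def2-SVP in the gas phase. The list closes with a reaction energy of -65.3 kcal/mol between the separate, relaxed molecules of the two sides, in electronic energy at ωB97X-D/def2-SVP//B3LYP-D3(BJ)/def2-SVP in the gas phase.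

Back to the barriers, now as differences from the level of the optimisation, one pair of levels at a time. At B3LYP-D3(BJ)/def2-SVP, in electronic energy, the D3(BJ) dispersion term lowers the barrier, counted from the separated molecules, by 6.5 kcal/mol. Next pair of levels: from B3LYP-D3(BJ)/def2-SVP to PBE0-D3(BJ)/def2-SVP//B3LYP-D3(BJ)/def2-SVP the barrier, counted from the separated molecules, moves by 0.5 kcal/mol: the two values count as about the same; both barriers are in electronic energy in the gas phase. Final pair of levels: from B3LYP-D3(BJ)/def2-SVP to ωB97X-D/def2-SVP//B3LYP-D3(BJ)/def2-SVP the barrier, counted from the separated molecules, rises by 2.9 kcal/mol; both barriers are in electronic energy in the gas phase.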